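`O=C1CC[N+:1](=[CH2:9])[N-:7]1.Cl[C:6]#[CH:3]>>O=C1CC[N:1]2[CH2:9][C:6](Cl)=[CH:3][N:7]12`

`O=C1CC[N+:1](=[CH2:9])[N-:7]1.FC(F)(F)[C:6]#[CH:3]>>O=C1CC[N:1]2[CH2:9][C:6](C(F)(F)F)=[CH:3][N:7]12`

The two reactions drawn here belong to one class: read from left to right, each is a 1,3-dipolar cycloaddition of an azomethine imine to an alkyne.

In both the chloro member and the trifluoromethyl member, the azomethine imine is the same molecule: a five-membered ring holding a carbonyl group, two methylene groups and two adjacent nitrogen atoms. N1 carries a positive formal charge and a double bond to the exocyclic methylene carbon C9; N7 carries a negative formal charge and is bonded to the carbonyl carbon. The partner in each case is a terminal alkyne, with a hydrogen on C3 and the varied group on C6. Two bonds form in both members: C9-C6 and N7-C3. No bond breaks. C9-N1 drops to a single bond, and C6-C3, triple as drawn, is a double bond in the products. The one change lies on C6: the chloro member has a chlorine atom there, the trifluoromethyl member a trifluoromethyl group, bonded through its carbon. C6 is an atom that gains a bond, so the varied group stands directly on a reacting atom. Each product is a neutral bicycle of two five-membered rings that share a nitrogen-nitrogen bond. The varied group remains on C6, now a ring alkene carbon bonded to C9, and C3 keeps its hydrogen.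

Electronic energy and the gas phase apply to every barrier here; no structure is optimised anew for either level: the geometries are those of B3LYP-D3(BJ)/def2-SVP; the two barriers have the same kind of zero: the separated molecules; no lower barrier is named where the two lie within 1.0 kcal/mol.

At M06-2X/def2-TZVP the calculation gives 11.2 kcal/mol for the chloro member and 4.5 kcal/mol for the trifluoromethyl member: the trifluoromethyl member has the lower barrier, by 6.7 kcal/mol.

The chloro member's barrier stands at 10.0 kcal/mol and the trifluoromethyl member's at 3.7 kcal/mol at ωB97M-V/def2-TZVP; between the two lies a gap of 6.3 kcal/mol, the trifluoromethyl member being the lower.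

Between M06-2X/def2-TZVP and ωB97M-V/def2-TZVP the two barriers move by -1.2 kcal/mol (the chloro member) and -0.8 kcal/mol (the trifluoromethyl member): the gap (the trifluoromethyl member's barrier less the chloro member's) goes from -6.7 kcal/mol to -6.3 kcal/mol and so moves by 0.4 kcal/mol.

With 259 pairs of 252 reactions of this class counted, a barrier's move has a median size of 1.0 kcal/mol, a gap's move one of 0.2 kcal/mol, and eight of ten gaps move by no more than 0.4 kcal/mol; of the 197 pairs whose gap is called at M06-2X/def2-TZVP, the order at ωB97M-V/def2-TZVP is the same in 196, the reverse in none and too close to call in 1; this pair is one of those counted.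

Should a further pair of this class come up, the gap at ωB97M-V/def2-TZVP is usually found within 0.4 kcal/mol of the gap at M06-2X/def2-TZVP; the barriers themselves move at least twice as far: 1.0 kcal/mol in the median against 0.2 kcal/mol; none of these numbers says how accurate either level is.

The gap of this pair moves by 0.4 kcal/mol, which lies within the 0.4 kcal/mol that covers eight cases of ten; the trifluoromethyl member has the lower barrier at M06-2X/def2-TZVP and at ωB97M-V/def2-TZVP alike: the order holds.

How often such an estimate holds was counted on some computed cases of the class; for further cases it may hold less often.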